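Let us start with the groups that the drawing puts on the reacting atoms, and here is the whole step: `Fc1ccccc1/[CH:3]=[CH:4]/[CH2:6][B:8]1OCCO1>>Fc1ccccc1[C@@H:3]([CH:4]=[CH2:6])[B:8]1OCCO1`. Take the left side, atom by atom. C3 carries one hydrogen and an ortho-fluorophenyl group, whose fluorine stands on the ring carbon next to the one bonded to C3. C4 carries one hydrogen. C6 is a methylene carbon, with two hydrogens, and it is bonded to B8. And what does B8 carry besides C6? Two oxygens. The boron and these two oxygens belong to a five-membered ring, which two methylene carbons close.

The step drawn here, read from left to right, is a 1,3-borotropic shift of an allylboron compound.

What changes between the two sides? Read the chain of three carbons: C3, C4, C6. On the left the double bond lies between C3 and C4, drawn trans, and boron stands on C6, at the far end of the chain from the aryl group. On the right the double bond lies between C4 and C6, and boron stands on C3, the carbon that holds the aryl group. Now name the bonds. B8-C3 forms. B8-C6 breaks. C6-C4 rises to a double bond, and C4-C3 drops to a single bond. One bond to boron forms and one breaks, then, and the double bond changes its place along the chain.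

What does each atom carry on the right? C3 now has four neighbours: its hydrogen, the ortho-fluorophenyl group, B8 and C4. These are four different groups, and the drawing gives C3 one configuration, whereas the left side has no such centre. C4 stays in the middle of the chain and keeps its one hydrogen. C6 has two hydrogens and C4 as its neighbours, which makes it the methylene end of a vinyl group. B8 has three neighbours on both sides: two oxygens and one carbon. The aryl group and the five-membered ring are drawn unchanged from left to right.

Where, then, between these two structures does the saddle point lie, as read on B8-C3 and B8-C6?

How far a bond has come means the share that it has made of its change in Wiberg bond order between the path's two ends; energies are electronic, at B3LYP-D3(BJ)/def2-SVP, in the gas phase, counted from the minimum at the reactant end of the path. The barrier comes to 41.8 kcal/mol, the reaction energy to +5.8 kcal/mol. At the saddle point B8-C3 measures 1.83 Å (bond order 0.50) and B8-C6 measures 1.92 Å (bond order 0.44). 54%: so far, on the mean, the two forming and breaking bonds have come at the saddle point; over 52 steps of the class, computed alike, the median is 54%, and the middle eight tenths run from 51% to 58%: this step lies inside that span. Halved at the median of their reaction energies, +5.4 kcal/mol, these steps show a median of 53% at the saddle points of the less uphill half and of 54% in the other half: within a point of each other: in this class the two halves do not part; this step is of the more uphill half. Three classes computed alike, in the order of their median reaction energies, each with that median and with the median of how far the bonds have come at its saddle points: a 1,3-dipolar cycloaddition of an azimine to an alkyne, 298 steps: -50.3 kcal/mol, 30%; a 1,3-shift of a silyl group from carbon to oxygen, 56 steps: -7.7 kcal/mol, 54%; this step's class, 52 steps: +5.4 kcal/mol, 54%. Within 4 points of the median of this step's class: there lie eight of ten or more of its steps, and so much a next step of the class has to allow for.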